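`C=[CH:5][C:7](=O)/[CH:9]=[N:1]/C`

A carbonyl carbon, C7, stands between a vinyl group and an imine carbon, C9, in the reactant of the step `C=[CH:5][C:7](=O)/[CH:9]=[N:1]/C>>C=[CH:5][CH:9]1[N:1](C)[C:7]1=O`. Sorted by what happens to the bonds, this step stands with steps that start from one molecule, from a public data set, recomputed alike, in which likewise a carbon-carbon bond forms, a carbon-nitrogen bond forms, a carbon-carbon bond breaks and a carbon-nitrogen double bond becomes a single bond. The sorting looks at the changing bonds and at which of them share an atom, at nothing beyond in the molecule; the members hold up to 10 non-hydrogen atoms. The reactant `C=[CH:5][C:7](=O)/[CH:9]=[N:1]/C` is one open chain with no ring. The vinyl group is attached through C5, which bears one hydrogen and is double-bonded to a terminal methylene carbon. C7 bears the carbonyl oxygen and no hydrogen. C9 bears one hydrogen and is double-bonded to N1, and N1 carries a methyl group. C7-C5 breaks and C9-C5 forms. C7-N1 forms and C9-N1 drops to a single bond. New in the product `C=[CH:5][CH:9]1[C:7](=O)[N:1]1C` is a three-membered ring of C7, C9 and N1. C7 now bears N1 in place of C5 and is the carbonyl carbon of an amide within the ring. C9 now bears the vinyl group, one hydrogen, C7 and N1, and N1, with its methyl group, is an amide nitrogen with three carbon neighbours. The geometries come from B3LYP-D3(BJ)/def2-SVP; the barriers, electronic energies in the gas phase, count from the minimum at the reactant end of the path. This step's barrier is 79.3 kcal/mol at M06-2X/def2-TZVP and 80.4 kcal/mol at ωB97M-V/def2-TZVP: it moves by +1.1 kcal/mol. The class's own record, 101 steps computed alike: a median move of +0.7 kcal/mol, eight of ten from -1.2 kcal/mol to +2.2 kcal/mol: this step lies inside that span. The class moves by +0.7 kcal/mol in the median, by less than its allowance; on a single step the median may help or not; for a next step computed alike expect the barrier at ωB97M-V/def2-TZVP within 1.9 kcal/mol of its barrier at M06-2X/def2-TZVP plus the class's median: it held in eight of ten or more of these steps. Taken as it is, this step's barrier at M06-2X/def2-TZVP misses the one at ωB97M-V/def2-TZVP by 1.1 kcal/mol; the class's median added gives a sum of 80.0 kcal/mol, 0.4 kcal/mol away: within the allowance. The 101 steps counted include this step.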